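In `C[C:5](=[O:1])/[CH:3]=[CH:4]/Cl.CCO[CH:2]=[CH2:9]>>CCO[C@@H:2]1[O:1][C:5](C)=[CH:3][C@H:4](Cl)[CH2:9]1` the bonds to be made are C4-C9 and O1-C2. The four atoms O1, C5, C3 and C4 come from the first molecule, and C2 and C9 come from the second. The drawn structures demand other changes around them: C4-C3 drops to a single bond, C3-C5 rises to a double bond, C5-O1 drops to a single bond, and C9-C2 drops to a single bond. The chlorine stays on C4, the methyl group on C5 and the ethoxy group on C2. In the product, a six-membered ring, O1 links C2 to C5, and the methylene carbon C9 links C2 to C4. The step drawn here, read from left to right, is a hetero-Diels-Alder reaction of a heterodiene with an alkene.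

The saddle point and the minima on both sides were optimised at B3LYP-D3(BJ)/def2-SVP. The transition state found there is endo, with the reacting atoms in a ring of six atoms. Each other level in this discussion is a single point on those same geometries: M06-2X/6-311+G(d,p), M06-2X/def2-TZVP and PBE0-D3(BJ)/def2-TZVP. Two questions are open. How high is the barrier at each of these levels, and how far does the number differ from the one at the level of the geometry? And what reaction energy does each level assign to the step? The level is B3LYP-D3(BJ)/def2-SVP in the gas phase, the energies are given in electronic energy and a barrier is counted from the separated molecules, unless something else is named.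

In the calculation, the structures as optimised carry a barrier that comes to 11.9 kcal/mol above the separated molecules, in electronic energy at B3LYP-D3(BJ)/def2-SVP in the gas phase. The first of the single points returns a barrier that comes to 16.4 kcal/mol above the separated molecules, in electronic energy at M06-2X/6-311+G(d,p)//B3LYP-D3(BJ)/def2-SVP in the gas phase. The second keeps that functional under another basis set and returns a barrier that comes to 18.5 kcal/mol above the separated molecules, in electronic energy at M06-2X/def2-TZVP//B3LYP-D3(BJ)/def2-SVP in the gas phase. The third, a different functional on the basis set of the second, yields a barrier that comes to 13.6 kcal/mol above the separated molecules, in electronic energy at PBE0-D3(BJ)/def2-TZVP//B3LYP-D3(BJ)/def2-SVP in the gas phase.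

The other end of the path is the product. For the step as a whole, the calculation places a reaction energy that comes to -34.1 kcal/mol between the separate, relaxed molecules of the two sides, in electronic energy at B3LYP-D3(BJ)/def2-SVP in the gas phase. The first single point assigns a reaction energy that comes to -35.7 kcal/mol between the separate, relaxed molecules of the two sides, in electronic energy at M06-2X/6-311+G(d,p)//B3LYP-D3(BJ)/def2-SVP in the gas phase. The second assigns a reaction energy that comes to -33.7 kcal/mol between the separate, relaxed molecules of the two sides, in electronic energy at M06-2X/def2-TZVP//B3LYP-D3(BJ)/def2-SVP in the gas phase, and the third a reaction energy that comes to -36.3 kcal/mol between the separate, relaxed molecules of the two sides, in electronic energy at PBE0-D3(BJ)/def2-TZVP//B3LYP-D3(BJ)/def2-SVP in the gas phase.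

Now the barriers once more, each level set against the level of the geometry, in the same order. For the first single point, from B3LYP-D3(BJ)/def2-SVP to M06-2X/6-311+G(d,p)//B3LYP-D3(BJ)/def2-SVP the barrier, counted from the separated molecules, rises by 4.5 kcal/mol; both barriers are in electronic energy in the gas phase. For the second, from B3LYP-D3(BJ)/def2-SVP to M06-2X/def2-TZVP//B3LYP-D3(BJ)/def2-SVP the barrier, counted from the separated molecules, rises by 6.6 kcal/mol; both barriers are in electronic energy in the gas phase. For the third, from B3LYP-D3(BJ)/def2-SVP to PBE0-D3(BJ)/def2-TZVP//B3LYP-D3(BJ)/def2-SVP the barrier, counted from the separated molecules, rises by 1.7 kcal/mol; both barriers are in electronic energy in the gas phase.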